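Before any number, only the drawings can be trusted. `C[C@@H:4]1[N:7]=[N:6][CH2:2][CH:1]=[C:9]1Br` and `C[C@@H:4]1[N:7]=[N:6][CH2:2][CH:1]=[C:9]1O[Si](C)(C)C` are both six-membered rings, with N6 and N7 joined by a double bond and C1 and C9 joined by another. C4 carries a methyl group and C2 is a methylene carbon. The one change sits on C9: a bromo group in the first ring, a trimethylsiloxy group in the second. The step is drawn as `C[C@@H:4]1[N:7]=[N:6][CH2:2][CH:1]=[C:9]1Br>>C/[CH:4]=[C:9](/Br)[CH:1]=[CH2:2].[N:7]#[N:6]`, and the other member differs from it at that group alone. C4-N7 breaks, C2-N6 breaks, and dinitrogen leaves. C4-C9 rises to a double bond, C1-C2 rises to a double bond, N6-N7 rises to a triple bond, and C9-C1 drops to a single bond. The varied group keeps its own bond to C9, and C9 is bonded to C4, one of the two carbons that part from nitrogen.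

What should such a group do? The forecaster pictured electron density flowing from the carbon framework toward the departing nitrogen pair. It reasoned that a group on C9 able to push density into that framework should stabilize this arrangement. The trimethylsiloxy group was thought to be a strong donor through its oxygen lone pair, and bromine was thought to be a weak donor that might even disfavor the flow. The forecaster also thought that the siloxy group would gain some relief beside the methyl-bearing C4 as the ring opened. The forecaster expected both effects to point the same way and to give the trimethylsiloxy member the lower barrier, and it guessed a size for the gap.

Energies are given in electronic energy at ωB97M-V/def2-TZVP//B3LYP-D3(BJ)/def2-SVP in the gas phase, unless something else is named, and a barrier is counted from the reactant at its lowest located minimum. On the order of the two barriers, the blind forecast that the trimethylsiloxy member would have the lower barrier does not hold: the barrier in electronic energy above the reactant at its lowest located minimum at ωB97M-V/def2-TZVP//B3LYP-D3(BJ)/def2-SVP in the gas phase for the trimethylsiloxy member, 18.3 kcal/mol, is higher than that for the bromo member, 16.4 kcal/mol. The blind forecast of 2.0 kcal/mol for the gap by which the trimethylsiloxy member would lie below the other, both barriers taken in electronic energy above the reactant at its lowest located minimum at ωB97M-V/def2-TZVP//B3LYP-D3(BJ)/def2-SVP in the gas phase, came out 3.9 kcal/mol too large. Taken from one member to the other, the barrier in electronic energy above the reactant at its lowest located minimum at ωB97M-V/def2-TZVP//B3LYP-D3(BJ)/def2-SVP in the gas phase of the trimethylsiloxy member lies 1.9 kcal/mol above that of the bromo member.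

A gap alone is silent on the structures. What has to be known next is how each transition state looks, bond by bond. The charges are IAO charges and the bond orders are of Wiberg's kind, in the IAO basis, at B3LYP-D3(BJ)/def2-SVP. Do the two breaking bonds part evenly? C2-N6 and C4-N7 are about equally far along at the transition state of the bromo member, and at the transition state of the trimethylsiloxy member, C4-N7 and C2-N6 are about equally far along. And where on the path does each saddle point stand? The transition state is central in both members. The remaining measures of progress and charge need checking as well: the two members are about the same in the mean share of their change in bond order that the two breaking bonds have made, the charge on C2, the charge on N6 and the synchronicity, all at the transition state.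

The atoms nearest the change are still open. The calculation has a charge of -0.07 e on C4 at the transition state of the bromo member and a charge of -0.09 e on C4 at the transition state of the trimethylsiloxy member. Across the breaking bond C4-N7, the charge on N7 at the transition state of the bromo member, -0.06 e, is more positive than that at the transition state of the trimethylsiloxy member, -0.09 e.

Where does each step end? The bromo member shows a reaction energy for the bromo member of -36.1 kcal/mol in electronic energy between the separate, relaxed molecules of the two sides at ωB97M-V/def2-TZVP//B3LYP-D3(BJ)/def2-SVP in the gas phase. The trimethylsiloxy member shows a reaction energy for the trimethylsiloxy member of -35.1 kcal/mol in electronic energy between the separate, relaxed molecules of the two sides at ωB97M-V/def2-TZVP//B3LYP-D3(BJ)/def2-SVP in the gas phase.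

A sceptic still asks how much hangs on the method. A final check is the method that built the geometries: the barrier in electronic energy above the reactant at its lowest located minimum at B3LYP-D3(BJ)/def2-SVP in the gas phase for the bromo member, 13.1 kcal/mol, is lower than that for the trimethylsiloxy member, 14.6 kcal/mol.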